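How does this molecule come apart into two smaller ones, and how high is the climb on the way?

Let us begin with the drawing, and take our time over it: `C[CH:6]([NH2:4])[CH:5](N)[CH:9]=O>>C/[CH:6]=[CH:5]\N.O=[CH:9][NH2:4]`. On the left, C6 carries a methyl group and the amino group of N4. Its neighbour C5 carries a second amino group, and C5 is also joined to C9, the carbon of the aldehyde group. So the chain runs N4, C6, C5, C9, and N4 stands three bonds away from C9. On the right, one molecule has a double bond between C5 and C6, with the methyl group on C6 and the second amino group on C5. In the other molecule, N4 sits on C9, and C9 keeps its oxygen.

Now compare the two sides and count: one bond forms and two break. N4-C9 forms, C5-C9 breaks and C6-N4 breaks, while C5-C6 rises to a double bond. The amino group on C5 stays where it is, and N4 moves from C6 to C9. The atoms N4, C6, C5 and C9 are the reacting atoms, and at the transition state they form a ring of four atoms.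

What could one say from the structures alone? The lone pair on N4 should be the nucleophile, and the carbonyl carbon C9 should be its electrophile. The forecaster expected N4-C9 to begin forming before C6-N4 lengthened. That attack should build tetrahedral character at C9 and would push electron density onto the oxygen. Only once that contact was made should C6-N4 stretch, with positive character at C6 eased by the methyl group. The forecaster pictured the path in two stages: addition and then fragmentation, through one saddle point. With bond formation leading and cleavage lagging, the transition state should be central. The forecaster reasoned that the barrier would come from the geometric constraint of the nitrogen migration and from breaking a carbon-carbon bond.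

Now follow the path from the reactant end onward. Unless something else is named, an energy here is an electronic energy at B3LYP-D3(BJ)/def2-SVP in the gas phase, and a barrier is counted from the minimum at the reactant end of the path. The charges are IAO charges and the bond orders are of Wiberg's kind, in the IAO basis.

On the climb, keep your eye on the distance between N4 and C9 and on the two bonds that must break. 24% into the stretch of the path in which the bonds change, the electronic energy at B3LYP-D3(BJ)/def2-SVP in the gas phase stands at 23.5 kcal/mol above the minimum at the reactant end of the path; N4-C9 is 1.82 Å long (bond order 0.43), C5-C9 is 1.59 Å long (0.89), C6-N4 is 1.50 Å long (0.95).

Next, look for the top of the path. Where does the transition state lie? The transition state lies at 57% of the stretch of the path in which the bonds change. The climb to it comes out as a barrier of 55.2 kcal/mol in electronic energy above the minimum at the reactant end of the path at B3LYP-D3(BJ)/def2-SVP in the gas phase. Beside it stands a barrier of 59.3 kcal/mol in electronic energy above the minimum at the reactant end of the path at ωB97M-V/def2-TZVP//B3LYP-D3(BJ)/def2-SVP in the gas phase. On the height, the blind forecast of 52.0 kcal/mol for the barrier in electronic energy above the minimum at the reactant end of the path at B3LYP-D3(BJ)/def2-SVP in the gas phase lies 3.2 kcal/mol under the calculated value. The blind forecast that the transition state would be central holds: judged by how far the bond changes have come, the transition state is central.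

Past the top, look again at N4-C9 and at the two bonds that are giving way. 74% into the stretch of the path in which the bonds change, the electronic energy at B3LYP-D3(BJ)/def2-SVP in the gas phase stands at 42.1 kcal/mol above the minimum at the reactant end of the path; N4-C9 is 1.47 Å long (bond order 0.95), C5-C9 is 2.08 Å long (0.23), C6-N4 is 2.25 Å long (0.08). The point at 74% of that stretch is not the path's end: its energy stands 49.5 kcal/mol above the minimum at the product end of the path. The calculation gives a -7.4 kcal/mol reaction energy in electronic energy between the minima at the two ends of the path at B3LYP-D3(BJ)/def2-SVP in the gas phase.

Do the bonds change together, or one after the other? N4-C9 is half changed at 38% of the stretch of the path in which the bonds change. C6-N4 is half changed at 53% of that stretch. C5-C9 is half changed at 61% of that stretch. Along the path C5-C9 lags behind N4-C9. The sequence of the two nitrogen bonds: the blind forecast that N4-C9 would change before C6-N4 along the path has the numbers leaning in its favour: they put N4-C9 ahead, though not by enough on every measure for a firm call. The forecast that the path would run in two stages does not hold: along the path the bonds change in one stage.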